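`C/[N+:5]([O-:2])=[CH:4]/c1cccc(Cl)c1.C[C:8]#[CH:3]`

The bonds to make are C4-C3 and O2-C8, and the double bond C4-N5 and the triple bond C3-C8 are the ones that pay for them, in this reaction: `C/[N+:5]([O-:2])=[CH:4]/c1cccc(Cl)c1.C[C:8]#[CH:3]>>C[N:5]1[O:2][C:8](C)=[CH:3][C@H:4]1c1cccc(Cl)c1`. As drawn, from left to right, this step is a 1,3-dipolar cycloaddition of a nitrone to an alkyne.

Take the left-hand partner. N5 carries a methyl group, a formal positive charge and the double bond to C4, and it holds O2, which carries the formal negative charge, through a single bond. C4 bears one hydrogen and a benzene ring with a chlorine in the meta position. The other partner is propyne, a terminal alkyne: C3 is the end carbon and bears one hydrogen, while C8 is the inner carbon and bears the methyl group.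

The pairing as drawn is specific. O2 goes to C8, the alkyne carbon with the methyl group, and C4 goes to C3, the alkyne carbon with the hydrogen. C4-C3 forms and O2-C8 forms in the same step. C4-N5 drops to a single bond, and C3-C8 starts triple and ends double. N5-O2 is drawn as a single bond on both sides of the arrow. Every atom of both partners ends up in the one product.

What is new in the product is a neutral five-membered ring made of N5, O2, C8, C3 and C4, with the formal charges gone and one double bond in the ring. C4 is now a stereocentre, bearing hydrogen, the chlorinated ring, N5 and C3, and it is drawn as a single hand.

Geometries from B3LYP-D3(BJ)/def2-SVP; on them electronic energies in the gas phase, barriers from the separated molecules. Between M06-2X/def2-TZVP and ωB97M-V/def2-TZVP this step's barrier moves by -1.9 kcal/mol: from 17.4 kcal/mol to 15.5 kcal/mol. Eight of ten of the 194 steps of its class computed alike show a move between -1.9 kcal/mol and -0.8 kcal/mol, with a median of -1.2 kcal/mol: this step lies at the lower edge of that span. Add the class's median to a barrier at M06-2X/def2-TZVP: in eight of ten or more of these steps the sum lay within 0.7 kcal/mol of the barrier at ωB97M-V/def2-TZVP; on a next step of the class allow for as much. On this step itself 17.4 kcal/mol with the median added gives 16.2 kcal/mol, 0.7 kcal/mol from the 15.5 kcal/mol at ωB97M-V/def2-TZVP: within that allowance; with nothing added the two barriers lie 1.9 kcal/mol apart; this step is itself among the 194 steps counted.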